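`Brc1ccc([C:10]([CH:5]=[C:9]=[O:2])=[O:4])cc1.[CH2:3]=[O:6]>>Brc1ccc([C:10]2=[CH:5][C:9](=[O:2])[O:6][CH2:3][O:4]2)cc1`

`FC(F)(F)[C:10]([CH:5]=[C:9]=[O:2])=[O:4].[CH2:3]=[O:6]>>FC(F)(F)[C:10]1=[CH:5][C:9](=[O:2])[O:6][CH2:3][O:4]1`

The pair shown is made of two reactions of a single class: each time, from left to right as drawn, a [4+2] cycloaddition of an alpha-oxoketene with a carbonyl compound to a 1,3-dioxin-4-one.

The one change between the two reactions is the group on C10: a 4-bromophenyl group in the 4-bromophenyl member, a trifluoromethyl group in the trifluoromethyl member. The left-hand side of each reaction holds two molecules. One is the alpha-oxoketene, in which C10 bears the ketone oxygen O4 and is joined through C5 to the ketene carbon C9, which bears O2. The other is the carbonyl compound, with its carbon C3 and its oxygen O6. The right-hand side holds one molecule, a six-membered ring of O4, C10, C5, C9, O6 and C3. In both members, two bonds form: O4-C3 and C9-O6. The drawing shows no connection between atoms that is gone; three double bonds are gone as double bonds. O4-C10 drops to a single bond, C5-C9 drops to a single bond, and C3-O6 drops to a single bond. C10-C5 rises to a double bond. On the left-hand side and on the right-hand side alike, the changed group stands directly on C10, an atom whose bonds change, and in the ring that atom lies between O4 and C5.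

A difference of 1.0 kcal/mol or less is too close to call; above that, the lower reaction energy is the more negative or less positive one; the same structures, those optimised at B3LYP-D3(BJ)/def2-SVP, are used at both levels; both reaction energies are defined alike: the difference between the separate, relaxed molecules of the two sides, with the left-hand side subtracted; what is compared throughout is the electronic reaction energy in the gas phase.

The reaction energies at B3LYP-D3(BJ)/def2-SVP are -36.7 kcal/mol (the 4-bromophenyl member) and -35.2 kcal/mol (the trifluoromethyl member); the 4-bromophenyl member's reaction energy is the lower of the two, by 1.5 kcal/mol.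

At B3LYP-D3(BJ)/def2-TZVP, -30.5 kcal/mol is computed as the reaction energy of the 4-bromophenyl member, -28.8 kcal/mol as that of the trifluoromethyl member; the 4-bromophenyl member's reaction energy is the lower of the two, by 1.7 kcal/mol.

Run the trifluoromethyl member's reaction forwards and the 4-bromophenyl member's backwards, on paper: the energy of that exchange is the trifluoromethyl member's reaction energy less the 4-bromophenyl member's.

Putting B3LYP-D3(BJ)/def2-TZVP in place of B3LYP-D3(BJ)/def2-SVP shifts the 4-bromophenyl member's reaction energy by +6.2 kcal/mol and the trifluoromethyl member's by +6.4 kcal/mol; the difference reads +1.5 kcal/mol at B3LYP-D3(BJ)/def2-SVP and +1.7 kcal/mol at B3LYP-D3(BJ)/def2-TZVP and so changes by 0.2 kcal/mol.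

For 828 counted pairs from 470 reactions of the class, one reaction energy shifts by 7.5 kcal/mol and a pair's difference by 0.5 kcal/mol (median sizes); in eight pairs out of ten the difference changes by 1.0 kcal/mol at most; a lower member can be named at B3LYP-D3(BJ)/def2-SVP in 555 pairs: at B3LYP-D3(BJ)/def2-TZVP the same member is lower in 506, the other in none, and the call is too close in 49; this pair is one of the pairs counted for the class.

On a further pair from this class, estimate the difference at B3LYP-D3(BJ)/def2-TZVP by the one at B3LYP-D3(BJ)/def2-SVP; eight times out of ten the two lie within 1.0 kcal/mol; of the 555 ranked pairs the ranking survives in 506; single reaction energies are shifted at least twice as much, 7.5 kcal/mol against 0.5 kcal/mol in the median; the 1.0 kcal/mol reflects how the differences scatter, not how accurate either level is.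

This pair's own difference changes by 0.2 kcal/mol between the two settings, within the rule's 1.0 kcal/mol; the ranking is the same both times: the 4-bromophenyl member lies lower at B3LYP-D3(BJ)/def2-SVP and at B3LYP-D3(BJ)/def2-TZVP.

How often such an estimate holds was counted on some computed cases of the class; for further cases it may hold less often.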